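Seeing `C([N:7](CC)CC)[C@H]1[C@H]2[C@@H](OC1=O)C[C@H](C)[C@H]2CO.CNC([CH2:1][Cl:9])=O>>[CH2:1](C(NC)=O)[N+:7](C[C@@H]1C(=O)O[C@H]2C[C@H](C)[C@@H](CO)[C@H]21)(CC)CC.[Cl-:9]`, the forecaster reasoned that the neutral amine nitrogen N7 would attack C1 and expel chloride. In the drawing, N7 carries two ethyl groups and a methylene arm to the fused rings, and C1 stands between the amide carbonyl and the chlorine.

What happens here is a halide displacement at carbon by a tertiary amine.

How hard should that be? The forecaster argued that nothing around the molecules would stabilise the charge separation. It expected that cost to weigh on the barrier. The amide carbonyl beside C1 should ease the attack by spreading charge at that carbon. The amide hydrogen might lean toward the departing chloride and help it leave. The forecaster reasoned that joining two molecules into one ordered structure should add a free-energy cost on top of the electronic barrier.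

And the two bonds at the saddle point? The forecaster reasoned that costly charge separation should leave the bond from C1 to chloride stretched well beyond its normal length. It expected the forming N7-C1 bond to be clearly longer than in the product. The forecaster argued that the carbonyl and the contact to chloride should keep both values moderate.

How high does the barrier lie, then? The energies and structures were computed with OrbMol v2, which is a neural network potential. Barriers start from the separate molecules, as gas-phase free energy (298 K, 1 atm, low modes after Grimme), if nothing else is said. For this step the calculation arrives at a barrier that comes to 36.2 kcal/mol. The blind guess of 33.0 kcal/mol for the barrier ended up 3.2 kcal/mol too low. The barrier belongs to a single initial conformer.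

What does the transition state look like around C1? Three atoms frame the question: the incoming nitrogen, the carbon and the departing chlorine. The computed geometry has N7-C1-Cl9 at 168° at the transition state.

Two bonds remain to be judged. The charges and the Wiberg bond orders are from GFN2-xTB.

For the bond that breaks, the calculation finds a C1-Cl9 separation of 1.79 Å at the start of the path. The optimised structure shows a bond order of 0.52 for C1-Cl9 in the transition state and C1-Cl9 measuring 2.27 Å in the transition structure. The forecast of 2.35 Å for C1-Cl9 came out 0.08 Å too long.

Now the bond that forms. On the product side the computation returns an N7-C1 distance of 1.51 Å at the path's product end. The saddle point shows a bond order of 0.32 for N7-C1 in the transition state and N7-C1 measuring 2.10 Å at the transition state. The forecast of 2.00 Å for N7-C1 came out 0.10 Å too short. The potential was trained to match ωB97M-V in def2-TZVPD.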